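In `O=[C:4](N/[N:3]=[CH:6]\O)[OH:5]>>O=[C:4]1N[N:3]1[CH:6](O)[OH:5]`, the bonds to be made are C4-N3 and C6-O5, and the bond to be broken is C4-O5. The bonds that change in this step: a carbon-nitrogen bond forms, a carbon-oxygen bond forms, a carbon-oxygen bond breaks and a carbon-nitrogen double bond becomes a single bond; the members of its class, steps that start from one molecule, drawn from a public data set and recomputed here, share this pattern. For the class it counts which bonds change and which of them share an atom, nothing else in the molecule; no member has more than 9 non-hydrogen atoms.

What is the starting molecule? It is an open chain. C4 is the carbon of a carbamic acid group: it bears a doubly bonded oxygen, the hydroxyl oxygen O5 and an unlabelled nitrogen that carries one hydrogen. That nitrogen is joined to N3, and N3 is joined by a double bond to C6, which bears one hydrogen and a hydroxyl group of its own.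

Where does O5 go? It passes from C4 to C6 with its hydrogen. C4 takes up N3 in its place, and C6-N3 drops to a single bond.

What is new in the product? A ring of three atoms is drawn there, made up of C4, N3 and the unlabelled nitrogen. C4 is now a ring carbonyl carbon between the two nitrogens, and N3 bears C6 outside the ring. C6 now carries two hydroxyl groups.

What do the reacting atoms form at the saddle point? C4, N3, C6 and O5 form a ring of four atoms.

Counted from the minimum at the reactant end of the path: electronic energies, gas phase, geometries from B3LYP-D3(BJ)/def2-SVP throughout.

Between B3LYP/def2-SVP and B3LYP-D3(BJ)/def2-SVP this step's barrier moves by +0.2 kcal/mol: from 81.1 kcal/mol to 81.3 kcal/mol. Among the 74 steps of its class computed alike the median move is -0.4 kcal/mol; between -1.6 kcal/mol and +0.2 kcal/mol lie eight of ten: this step lies at the upper edge of that span. In the median the class hardly moves, by -0.4 kcal/mol: what matters is the allowance; the barrier at B3LYP-D3(BJ)/def2-SVP of a next step computed alike is estimated by its barrier at B3LYP/def2-SVP with the class's median added, give or take 1.2 kcal/mol: it held in eight of ten or more of these steps. If nothing is added, this step's barrier at B3LYP/def2-SVP is 0.2 kcal/mol off the one at B3LYP-D3(BJ)/def2-SVP; adding the median gives 80.7 kcal/mol and leaves 0.6 kcal/mol: within the allowance; here the barrier at B3LYP/def2-SVP taken as it is lies nearer than the sum. This step is one of the 74 steps counted. This step's barrier is better taken from ωB97M-V/def2-TZVP, which on the same geometries gives 73.7 kcal/mol.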